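The groups at the reacting atoms can be read straight off the drawing: `FC(F)(F)[C:7]#[N+:5][O-:1].COC[C:4]#[N:6]>>COC[c:4]1[o:1][n:5][c:7](C(F)(F)F)[n:6]1`. The step drawn here, read from left to right, is a 1,3-dipolar cycloaddition of a nitrile oxide to a nitrile. In the nitrile oxide, `[O-:1][N+:5]#[C:7]C(F)(F)F`, a chain of three atoms takes part: C7, N5 and O1. C7 carries a trifluoromethyl group and has no other substituent, and a triple bond joins it to N5. N5 bears the formal positive charge and is bonded to O1, which bears the formal negative charge and ends the chain. In the nitrile, `COC[C:4]#[N:6]`, which is methoxyacetonitrile, the reacting pair is C4 and N6, joined by a triple bond. N6 is a bare end atom with no substituent. C4 is attached to a methylene carbon, and that carbon carries a methoxy group, so the ether oxygen stands one carbon away from C4. The methylene carbon and the trifluoromethyl carbon stay out of the bond changes.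

Two new bonds are needed. C7-N6 forms, joining the carbon end of the nitrile oxide to the nitrogen of the nitrile. O1-C4 forms, joining the oxygen end of the nitrile oxide to the carbon of the nitrile. The bonds C7-N5 and N6-C4, triple as drawn in the starting molecules, are ring bonds in the product. O1 keeps its bond to N5, and the two formal charges are gone from the drawing. At the saddle point the reacting atoms form a ring of five atoms. The product, `COC[c:4]1[n:6][c:7](C(F)(F)F)[n:5][o:1]1`, is a neutral oxadiazole with a new five-membered ring of O1, N5, C7, N6 and C4, the trifluoromethyl group on C7 and the methoxymethyl group on C4.

On geometries from B3LYP-D3(BJ)/def2-SVP throughout: electronic energies in the gas phase, with barriers from the separated molecules. 14.6 kcal/mol at M06-2X/def2-TZVP, 12.0 kcal/mol at ωB97M-V/def2-TZVP: this step's barrier moves by -2.6 kcal/mol between the two. The class's own record, 63 steps computed alike: a median move of -2.9 kcal/mol, eight of ten from -3.3 kcal/mol to -2.3 kcal/mol: this step lies inside that span. In eight of ten or more of these steps the class's median, added to the barrier at M06-2X/def2-TZVP, gave the barrier at ωB97M-V/def2-TZVP to within 0.6 kcal/mol: on a next step of the class computed alike allow for that much. For this step the sum is 11.7 kcal/mol and the barrier at ωB97M-V/def2-TZVP 12.0 kcal/mol: 0.3 kcal/mol apart, within the allowance; without the median added the miss is 2.6 kcal/mol; this step is one of the 63 steps counted.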